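`[N-:4]=[N+:1]=[O:9].C/[CH:2]=[CH:6]\CC#N>>C[C@@H:2]1[N:4]=[N:1][O:9][C@@H:6]1CC#N`

`[N-:4]=[N+:1]=[O:9].C/[CH:2]=[CH:6]\[N+](=O)[O-]>>C[C@@H:2]1[N:4]=[N:1][O:9][C@@H:6]1[N+](=O)[O-]`

Read from left to right, both reactions drawn here are of one class: each is a 1,3-dipolar cycloaddition of nitrous oxide to an alkene.

What stays the same in both the cyanomethyl member and the nitro member is easy to read off the drawings. One partner is nitrous oxide, a chain of three atoms with N1 in the middle, N4 at one end and O9 at the other. The other partner is an alkene with its carbon-carbon double bond between C2 and C6, and C2 carries a methyl group. Two bonds form: O9-C6 and N4-C2. No bond breaks outright, but O9-N1 drops to a single bond, and so does C6-C2. The one change is the group on C6. In the cyanomethyl member it is a methylene carrying a cyano group; in the nitro member it is a nitro group, joined through its nitrogen. Either way, the group sits directly on a reacting carbon, the atom that gains the new bond to O9. Each product is a ring of five atoms, C2, N4, N1, O9 and C6, with the methyl group still on C2 and the changed group still on C6.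

No structure is optimised anew for either level: the geometries are those of B3LYP-D3(BJ)/def2-SVP; two barriers that lie 1.0 kcal/mol or less apart count as too close to call; for either member a barrier is the height above the separated molecules; the kind of energy and the medium stay the same throughout: electronic energy, in the gas phase.

At B3LYP/def2-SVP one finds a barrier of 28.9 kcal/mol for the cyanomethyl member and of 32.3 kcal/mol for the nitro member, a gap of 3.4 kcal/mol with the cyanomethyl member as the lower.

The cyanomethyl member's barrier stands at 23.3 kcal/mol and the nitro member's at 27.6 kcal/mol at B3LYP-D3(BJ)/def2-SVP; between the two lies a gap of 4.3 kcal/mol, the cyanomethyl member being the lower.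

Going from B3LYP/def2-SVP to B3LYP-D3(BJ)/def2-SVP, the barrier of the cyanomethyl member moves by -5.6 kcal/mol, that of the nitro member by -4.7 kcal/mol; taken as the nitro member's barrier less the cyanomethyl member's, the gap is +3.4 kcal/mol at B3LYP/def2-SVP and +4.3 kcal/mol at B3LYP-D3(BJ)/def2-SVP, a move of 0.9 kcal/mol.

Across 214 counted pairs of 201 reactions in this class, the sizes of the moves have these medians: 5.6 kcal/mol for a barrier, 0.4 kcal/mol for a gap; for eight of ten gaps the move is 0.8 kcal/mol or less; of the 111 pairs whose gap is called at B3LYP/def2-SVP, the order at B3LYP-D3(BJ)/def2-SVP is the same in 100, the reverse in none and too close to call in 11; the count takes in this pair too.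

Should a further pair of this class come up, the gap at B3LYP/def2-SVP carries over to B3LYP-D3(BJ)/def2-SVP as it is, within 0.8 kcal/mol in eight cases of ten; a single barrier is another matter: its median move, 5.6 kcal/mol, is at least twice the gap's, 0.4 kcal/mol; what is counted is what the change of level does to a pair's gap, not the error of either level.

This pair's gap moves by 0.9 kcal/mol, beyond the allowance of 0.8 kcal/mol; the cyanomethyl member has the lower barrier at B3LYP/def2-SVP and at B3LYP-D3(BJ)/def2-SVP alike: the order holds.

How often such an estimate holds was counted on some computed cases of the class; for further cases it may hold less often.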